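The forecaster thought first of an amino group that migrates within one molecule. The structures as drawn say this much. The reactant `C/[C:7](=[NH+:8]/[C-:6](C)C)[C@H:5](C)[NH2:3]` carries a formal positive charge on N8 and a formal negative charge on C6, which also bears two methyl groups. The amino nitrogen N3 sits on C5, and C5 is joined to C7, the carbon drawn with a double bond to N8. In the product `C/[C:7]([NH:8][C:6](C)(C)[NH2:3])=[CH:5]/C` the amino nitrogen stands on C6, and both formal charges are gone. One bond forms, C6-N3, and one bond breaks, N3-C5. The bond C7-C5 rises to a double bond, and the bond C7-N8 drops to a single bond.

The forecaster reasoned that the lone pair on N3 would attack C6 while the electrons of the breaking bond would flow into a new pi bond between C5 and C7. It reasoned that the two methyl groups on C6 would make this carbon a poorer electrophile, and that this should add to the cost of the new bond. The forecaster judged the lone pair of N3 to be a good nucleophile, and it thought that the double bond arising at C5 would supply driving force. The charge-separated reactant was expected to lie high in energy, so the step was expected to run downhill. A downhill shift in a single event should then have a barrier of middling height, in the forecaster's view. The forecaster argued that a step releasing energy should not have a late transition state. It pictured a long forming bond beside a somewhat stretched breaking bond, and it concluded that the transition state would be central. The forming bond was expected to be the longer of the two, and the breaking bond was expected to be clearly stretched beyond its length in the reactant.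

The geometry of the saddle point comes before any energy. The optimised saddle point has C6-N3 measuring 2.05 Å at the transition state, and the same contact ends as C6-N3 measuring 1.47 Å at the product end of the path. On this distance, the blind forecast of 2.05 Å for C6-N3 at the transition state came out exactly right, which counts as a hit. The bond that has to open is the next to look at. It starts with N3-C5 measuring 1.48 Å at the reactant end of the path, and the saddle point shows N3-C5 measuring 1.52 Å at the transition state. The forecast of 1.95 Å for N3-C5 came out 0.43 Å too long.

The energies need a convention: barriers are counted from the minimum at the reactant end of the path; unless something else is named they are given in electronic energy, in the gas phase, at ωB97M-V/def2-TZVP//B3LYP-D3(BJ)/def2-SVP. With the geometries fixed, three functionals can be set side by side: keeping the structures of the saddle point and of the minima on both sides as B3LYP-D3(BJ)/def2-SVP gave them, the barrier in electronic energy above the minimum at the reactant end of the path in the gas phase is 36.5 kcal/mol at B3LYP-D3(BJ)/def2-SVP, 32.3 kcal/mol at M06-2X/def2-TZVP and 28.9 kcal/mol at ωB97M-V/def2-TZVP. As to the height of the climb, the blind forecast of 29.0 kcal/mol for the barrier in electronic energy above the minimum at the reactant end of the path at ωB97M-V/def2-TZVP//B3LYP-D3(BJ)/def2-SVP in the gas phase came out 0.1 kcal/mol too high, which counts as a hit. Beyond the saddle point the calculation finds a -42.1 kcal/mol reaction energy in electronic energy between the minima at the two ends of the path at ωB97M-V/def2-TZVP//B3LYP-D3(BJ)/def2-SVP in the gas phase.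

How far has each bond come at the top of the path? A word on the measures: by bond order is meant the Wiberg bond order in the IAO basis, by charge the IAO charge, at B3LYP-D3(BJ)/def2-SVP. For the new bond the analysis yields a bond order of 0.39 for C6-N3 at the transition state, and for the old one a bond order of 0.91 for N3-C5. Expressed as progress, C6-N3 has made 39% of its change in bond order, whereas N3-C5 has made 7% of its change in bond order. The two backbone bonds show a bond order of 1.38 for C6-N8 and a bond order of 1.04 for C7-C5. The charges can be followed on the two atoms that join. The carbon begins as C6 with a charge of -0.01 e at the reactant end of the path and reaches the saddle point as C6 with a charge of 0.26 e at the transition state. The nitrogen begins as N3 with a charge of -0.55 e at the reactant end of the path and arrives as N3 with a charge of -0.43 e at the transition state. For the sequence of events, along the path N3-C5 lags behind C6-N3, and the path runs in two stages through a single transition state, with no minimum between them. The unequal progress is condensed into a synchronicity of 0.32 at the transition state. For both bonds, the two forming and breaking bonds have made 23% of their change in bond order on average at the transition state. That leaves the place of the saddle point along the path: the blind forecast that the transition state would be central does not hold: this is an early transition state.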